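The acetoxymethyl member: `CC(=O)OC[C:2]1=[CH:7][O:6][C:5]1(C)C>>CC(=O)OC[C:2]([CH:7]=[O:6])=[C:5](C)C`. The 4-(methoxycarbonyl)phenyl member: `COC(=O)c1ccc([C:2]2=[CH:7][O:6][C:5]2(C)C)cc1>>COC(=O)c1ccc([C:2]([CH:7]=[O:6])=[C:5](C)C)cc1`. As drawn, from left to right, either reaction is a four-electron ring opening of a 2H-oxete.

The same core reacts in both members: each reactant contains a four-membered ring of three carbon atoms and one oxygen atom, with one double bond in the ring. Around this ring, C2 is doubly bonded to C7, C7 carries one hydrogen and is singly bonded to O6, O6 is singly bonded to C5, and C5 closes the ring through a single bond to C2. C5 also carries two methyl groups. In both reactions O6-C5 breaks, which opens the ring into a chain. O6-C7 rises to a double bond, C2-C5 rises to a double bond, and C7-C2 drops to a single bond. The one group that is changed sits on C2, outside the ring. C2 is an atom of two of the bonds that change order, and it is next to C5, one end of the breaking bond. In the acetoxymethyl member, a methylene carbon is attached to C2 and bears the oxygen of an acetate ester. In the 4-(methoxycarbonyl)phenyl member, a benzene ring is attached to C2 through one ring carbon, and the methyl ester stands on the ring carbon opposite. Each product is an unsaturated aldehyde: C7 and O6 form the aldehyde group on C2, and C2, still bearing the changed group, is doubly bonded to C5, which keeps its two methyl groups.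

The barriers are told at B3LYP-D3(BJ)/def2-SVP, in the gas phase, all of them; a barrier means, for both members, the height above the reactant at its lowest located minimum; two barriers that lie 1.0 kcal/mol or less apart count as too close to call; each structure is optimised at B3LYP-D3(BJ)/def2-SVP, and the harmonic frequencies are computed on it at the same level; for the free energies every molecule counts as an ideal gas at 1 atm and 298.15 K. For the acetoxymethyl member the barrier in electronic energy is 22.2 kcal/mol, for the 4-(methoxycarbonyl)phenyl member it is 24.0 kcal/mol; the acetoxymethyl member's is the lower by 1.8 kcal/mol. In free energy one finds a barrier of 20.3 kcal/mol for the acetoxymethyl member and of 22.2 kcal/mol for the 4-(methoxycarbonyl)phenyl member; between the two lies a gap of 1.9 kcal/mol, the acetoxymethyl member being the lower. The change from electronic energy to free energy moves the acetoxymethyl member's barrier by -1.9 kcal/mol and the 4-(methoxycarbonyl)phenyl member's by -1.8 kcal/mol; the gap between the two, counted as the 4-(methoxycarbonyl)phenyl member's barrier less the acetoxymethyl member's, changes from +1.8 kcal/mol to +1.9 kcal/mol, by 0.1 kcal/mol. Across 368 counted pairs of 264 reactions in this class, barriers move by 1.9 kcal/mol in the median, gaps by 0.4 kcal/mol, each taken without its sign; in eight of ten pairs the gap moves by 1.0 kcal/mol at most; counted over the 296 pairs whose gap is called in electronic energy: the same order in free energy in 282, the other order in none, too close to call in 14; this pair is one of those counted. For a further pair of this class, the gap in electronic energy carries over to free energy as it is, within 1.0 kcal/mol in eight cases of ten; a single barrier is another matter: its median move, 1.9 kcal/mol, is at least twice the gap's, 0.4 kcal/mol; what is counted is how the change of the kind of energy carries through a pair, not the error of the harmonic treatment. The gap of this pair moves by 0.1 kcal/mol, which lies within the 1.0 kcal/mol of eight in ten; the pair's order holds: the acetoxymethyl member has the lower barrier in electronic energy and in free energy.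

How often such an estimate holds was counted on some computed cases of the class; for further cases it may hold less often.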